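`[C:6]([CH3:5])(=[O:3])[N:1]([CH:2]1CCCC1)[C@H:4]1CCC(c2c1cccc2)=O`

A benzene ring is fused to a cyclohexanone ring, and the benzylic carbon C4 of that ketone ring carries N1; the same nitrogen bears a cyclopentyl ring through C2 and an acetyl group through C6. The molecule is `[C:6]([CH3:5])(=[O:3])[N:1]([CH:2]1CCCC1)[C@H:4]1CCC(c2c1cccc2)=O`. The moving part is the bond C6-N1, which joins the acetyl carbon to the nitrogen. The step is a rotation around the carbon-nitrogen bond of a tertiary amide. Both ring carbons on N1 are branched, and the acetyl group presents them with O3 on one flank and the methyl carbon C5 on the other. The source of the structures and energies is a neural network potential, OrbMol v2. A forecast came first, made from the structures, the kind of step and a remark on the starting form, with no number in view.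

The forecaster saw that in either planar form one branched group had to sit beside the acetyl methyl C5 while the other sat beside the smaller O3, and it judged both minima strained, which it took to raise the ground state and trim the barrier against a simple amide. It reasoned that twisting paid mainly for the lost conjugation between nitrogen and carbonyl but also eased the clash at C5, and that the gas phase, offering no stabilisation of the polar planar form, took the barrier down further. For the saddle point it pictured a pyramidalising nitrogen whose lone pair no longer fed the carbonyl, with the axis going from partial double-bond length to almost a single bond, and with crowding perhaps holding the nitrogen flatter than usual. It judged the tetralin carbon C4, with its fused aryl ring, effectively larger than the cyclopentyl carbon C2, and it held that the bulkier group preferred the O3 side, away from C5. On that view the start was the favoured form, since moving C4 beside the methyl cost a little, though the aryl ring could turn to soften this.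

The calculation then followed the turn atom by atom. C4 and C2 trade places: C4 is on the side of O3 before the turn, C2 after the turn. At the saddle point both groups on N1 lean toward O3, one on each face of the carbonyl plane. Just one of the two paths over the top was followed. The torsion angle O3-C6-N1-C2 is about 175° before the turn, 71° in the transition state and about 0° after the turn, and before the turn the dihedral angle O3-C6-N1-C4 is about 5°, at the saddle point -66°, after the turn about -175°. The sum of the three bond angles at N1 is 359° before the turn, about 345° in the transition structure and 360° after the turn. At the saddle point C6-N1 reads 1.44 Å; it is 1.37 Å before the turn and 1.36 Å after the turn. The guess for the axis at the saddle point, 1.45 Å, was 0.01 Å too long. C6-C5 measures 1.50 Å in the transition structure, against 1.51 Å before the turn and 1.52 Å after the turn, and C6-O3 goes from 1.22 Å through 1.20 Å in the transition structure to 1.22 Å.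

Gas-phase electronic energy is meant, counted from the starting minimum, where nothing else is named. The turn costs a 15.8 kcal/mol barrier in electronic energy. The barrier is that of a single starting conformer. For the barrier in electronic energy the guess came to 15.5 kcal/mol, 0.3 kcal/mol too low. The turn also carries a barrier of 14.6 kcal/mol in free energy (298 K, one atmosphere, low modes treated after Grimme). The profile holds a barrier of 18.0 kcal/mol in electronic energy for the way back. The end lies 2.2 kcal/mol below the start in electronic energy. In free energy at 298 K the end lies at -2.1 kcal/mol against the start. On the end minus the start in electronic energy the forecaster gave 0.7 kcal/mol, which is 2.9 kcal/mol too high. OrbMol v2 mimics ωB97M-V/def2-TZVPD.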